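Two reactions are on the board today, and you get both drawings at once: `C=[C:13]([O:4]C)[C:2](N)=[C:5]=[O:8]>>C=[C:13]=[C:2](N)[C:5](=[O:8])[O:4]C` and `C[C@@H](C[CH2:7]O)/[CH:12]=[NH+:3]\[CH-:14]N>>CC1C[CH:7](O)[CH:14](N)[NH:3][CH2:12]1`. Call them the first reaction and the second reaction, in the order of the drawings. They share no molecule.

Turn to the first reaction. What goes in? One molecule, `C=[C:13]([O:4]C)[C:2](N)=[C:5]=[O:8]`, a ketene. C5 is the central ketene carbon, doubly bonded to O8 on one side and to C2 on the other. C2 carries an amino group and is joined by a single bond to C13. C13 in turn holds a terminal methylene group through a double bond and a methoxy group through O4. You have a vinyl ether attached to a ketene, four unsaturated carbons in a row with oxygen at one end.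

Now watch the methoxy group. O4 lets go of C13 and takes hold of C5: C13-O4 breaks, O4-C5 forms. The methyl group stays on O4 throughout. The carbon skeleton adjusts around the move. C13-C2 rises to a double bond, and C2-C5 drops to a single bond. At the saddle point C13, C2, C5 and O4 make up a ring of four, and O8 stands outside it, bonded to C5. The product is `C=[C:13]=[C:2](N)[C:5](=[O:8])[O:4]C`. C5 is now the carbonyl carbon of a methyl ester, with O8 still doubly bonded to it as drawn and O4 as the ester oxygen. C13 has turned into the central carbon of an allene, doubly bonded to the methylene group and to C2. The amino group is where it was, on C2. New at the end are the ester and the allene; gone are the ketene and the vinyl ether.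

Each barrier is counted from the minimum at the reactant end of the path; all stand at ωB97M-V/def2-TZVP on geometries from B3LYP-D3(BJ)/def2-SVP in the gas phase. Zero-point and thermal terms come from a frequency calculation at B3LYP-D3(BJ)/def2-SVP, at 298.15 K. From electronic energy to free energy, the first reaction's barrier in kcal/mol reads 37.9 (electronic energy), 36.0 (zero-point energy added), 35.9 (enthalpy), 36.3 (free energy, harmonic, 1 atm), 36.2 (free energy, low modes after Grimme, 1 M).

Turn now to the second reaction. The molecule that goes in is `C[C@@H](C[CH2:7]O)/[CH:12]=[NH+:3]\[CH-:14]N`, an open chain with two formal charges. N3 bears the positive charge and a hydrogen; it is doubly bonded to C12 and singly bonded to C14. C14 bears the negative charge, one hydrogen and an amino group. C12 is bonded to a carbon with a methyl group. That carbon is bonded to a methylene group, and the methylene group is bonded to C7. C7 carries a hydroxyl group and two hydrogens, one of them H7.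

Two bonds form and one breaks. C7-C14 forms, and the chain closes on itself. C7-H7 breaks and C12-H7 forms: the hydrogen leaves the carbon that bears the hydroxyl group and arrives at the carbon of the iminium unit. C12-N3 drops to a single bond. At the saddle point H7, C7, C14, N3 and C12 make up a ring of five. The product is `CC1C[CH:7](O)[CH:14](N)[NH:3][CH2:12]1`. It bears no formal charge; it is a saturated ring of six atoms, five carbons and one nitrogen, with a methyl, a hydroxyl and an amino group on it.

For the second reaction, in kcal/mol: 38.8 in electronic energy, 35.9 with zero-point energy, 35.2 as an enthalpy, 37.2 as a free energy (harmonic, 1 atm), 37.0 as a free energy (low modes after Grimme, 1 M). A move of the standard state from 1 atm to 1 M changes neither free-energy barrier: one species goes in and one saddle point comes out in each reaction. Apart from the standard state, the last step moves the first reaction's barrier by about 0.0 and the second's by about -0.3 kcal/mol: the low modes' treatment after Grimme.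

Put the drawings next to each other. What do you see? In each reaction an amino group sits on one of the labelled carbons. In the first reaction that carbon is C2. In the second reaction it is C14. In each something migrates from one carbon to another: a methoxy group here, a hydrogen atom there. The ketene and its product are open chains, neutral at every atom; the ylide starts with two formal charges and ends as a ring. The first reaction trades one pair of cumulated double bonds for another; the second uses up its one double bond and ends with single bonds throughout. The rings at the saddle points differ in size too, four atoms against five.

Read off the named atoms, in the second reaction a hydrogen is among the atoms whose bonds form or break, in the first reaction none is; both start from one molecule and end as one. The methoxy migration has many relatives among computed reactions: among the 2,894 reactions from one molecule with no hydrogen among the atoms whose bonds form or break, whose changing bonds close a ring of four, the zero-point step has a median of -1.9 and its first and last tenth at -3.3 and -0.8 kcal/mol: the first reaction's, -1.9 kcal/mol, lies between these two tenths. For the passage of H7 from C7 to C12, among the 830 reactions from one molecule, where a hydrogen goes from carbon to carbon, the zero-point step has a median of -3.7 and its first and last tenth at -5.2 and -2.7 kcal/mol: the second reaction's, -2.9 kcal/mol, lies between these two tenths. Ring closure with a moving hydrogen stands against methoxy migration: adding zero-point energy moves the second reaction's barrier by -2.9 and the first reaction's by -1.9 kcal/mol: the second reaction's step is the lower by 1.0 kcal/mol. Count the bonds to hydrogen off the drawings, two on the methylene group, three on the methoxy group and two on the amino group of the ketene, and go on likewise along the chain of the ylide; the first reaction has seven modes above 2,500 cm-1 in the reactant and seven at the saddle point; the second has fourteen and thirteen; in both the first count equals the number of bonds to hydrogen atoms. In the second reaction C7-H7 breaks, and in the calculation the modes above 2,500 cm-1 move the first reaction's barrier by 0.0 and the second's by -4.4 kcal/mol: the second reaction's part is the lower by 4.4 kcal/mol; all other modes together move the first's by -1.9 and the second's by +1.5 kcal/mol. As in 79 of 100 pairs of this kind, the reaction with a hydrogen among the atoms whose bonds form or break has the lower zero-point step. The modes above 2,500 cm-1 are the stretches of the bonds to hydrogen; in the second reaction the hydrogen whose bond breaks has no such stretch at the saddle point, and that stretch's zero-point energy comes off the barrier. Set the methoxy migration beside the ring closure once again: the first reaction's barrier less the second's is -0.9 kcal/mol in electronic energy and -0.8 kcal/mol in free energy (low modes after Grimme, 1 M): the gap moves by no more than 1.0 kcal/mol.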